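Let us begin with the bonds that change, colleagues, read straight off the drawing: `C[CH:2]1N[C:7]1(C=O)[CH3:5].[O:1]=[CH2:8]>>C[CH:2](N[C:7](C=O)=[CH2:5])[CH2:8][OH:1]`. We have an aziridine, a three-membered ring of one nitrogen and two carbons, bearing two methyl groups and a formyl group, and beside it formaldehyde. Two bonds form, C2-C8 and O1-H5. Two bonds break, C2-C7 and C5-H5. The product is an open chain with a hydroxyl group and a new alkene. For the reference point of the aziridine and formaldehyde, where the path begins, the two partners lie side by side in one complex.

The IAO charges on the named atoms, at B3LYP-D3(BJ)/def2-SVP, in e, each at the reactant end of the path, at the transition state and at the product end: C2 0.01, -0.01, 0.00; C7 0.06, 0.16, 0.06; C5 -0.39, -0.43, -0.38; H5 0.13, 0.23, 0.34; O1 -0.35, -0.46, -0.54; C8 0.14, 0.02, -0.03.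

C8 and O1 are the carbon and the oxygen of formaldehyde, joined by the carbonyl double bond in the drawing. In the calculation, among the named atoms C8 and O1 have become more negative on the way to the transition state, by 0.12 e and 0.11 e, more than any other.

Again reactant end, transition state, product end of the path: the Wiberg orders (IAO basis, at B3LYP-D3(BJ)/def2-SVP) of the bonds that change: C2-C8 0.00, 0.49, 0.97; O1-H5 0.00, 0.30, 0.86; C2-C7 0.90, 0.33, 0.00; C5-H5 0.96, 0.58, 0.00; C7-C5 1.01, 1.25, 1.66; C8-O1 1.98, 1.41, 0.98.

C2-C7 is the carbon-carbon edge of the aziridine ring, and O1-H5 joins the carbonyl oxygen to a hydrogen of the methyl group on the ring carbon that also carries the formyl group. We see on the computed path that at the transition state C2-C7, which breaks, has gone through 64% of its change in bond order, the most among the bonds that form or break, and O1-H5, which forms, through 35%, the least.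

Reactant end of the path, transition state, product end: in that order, the sum of the Wiberg orders of the changing bonds that end at one atom: C8 (C2-C8 and C8-O1): 1.98, 1.90, 1.95, all three within 0.10 of each other; O1 (O1-H5 and C8-O1): 1.98, 1.71, 1.84, the transition state's the lowest of the three.

The reacting atoms of the aziridine and formaldehyde form a ring of six atoms at the transition state, and for reaching it the calculation gives a 57.2 kcal/mol barrier in electronic energy above the separated molecules at ωB97M-V/def2-TZVP//B3LYP-D3(BJ)/def2-SVP in the gas phase.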